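Bonds made and broken in `C[CH-:2]/[NH+:6]=[CH:8]/O.C[CH3:4]>>C[CH:2]([NH:6][CH2:8]O)[CH2:4]C`: C2-C4 forms, C8-H4 forms, and C4-H4 breaks. The two molecules are `C[CH-]/[NH+]=C/O` and ethane, `CC`; the product is `CCC(C)NCO`.

Reading the drawn structures: C2 carries the formal negative charge and a methyl group, N6 carries the formal positive charge, and C8 bears the hydroxyl group. C2, N6 and C8 are joined in a row. Ethane gives up one hydrogen, H4, to C8, and the carbon it came from, C4, ends up attached to C2. In the product N6 is a neutral amine nitrogen between C2 and C8, and both formal charges are gone.

The saddle point and the minima on both sides were optimised at B3LYP-D3(BJ)/def2-SVP in the gas phase. Every other level is a single point on those geometries.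

Questions for later me. How high is the barrier for pulling an ethane hydrogen off while attaching the carbon? What does it do to that number if the same structures are re-evaluated at the other levels?

Convention for the energies: barriers are counted from the separated molecules; unless something else is named they are given in electronic energy, in the gas phase, at B3LYP-D3(BJ)/def2-SVP.

Shifts come ahead of the absolute values. Keeping the basis set of the optimisation, in electronic energy in the gas phase, the change from B3LYP-D3(BJ)/def2-SVP to B3LYP/def2-SVP//B3LYP-D3(BJ)/def2-SVP raises the barrier, counted from the separated molecules, by 5.5 kcal/mol. For the remaining level, in electronic energy in the gas phase, the change from B3LYP-D3(BJ)/def2-SVP to ωB97M-V/def2-TZVP//B3LYP-D3(BJ)/def2-SVP raises the barrier, counted from the separated molecules, by 2.2 kcal/mol.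

Now the barriers themselves, same order of levels. At the geometry's own level the calculation finds a barrier of 32.5 kcal/mol in electronic energy above the separated molecules at B3LYP-D3(BJ)/def2-SVP in the gas phase. The single point next in line has a barrier of 38.0 kcal/mol in electronic energy above the separated molecules at B3LYP/def2-SVP//B3LYP-D3(BJ)/def2-SVP in the gas phase. For the final entry I note a barrier of 34.8 kcal/mol in electronic energy above the separated molecules at ωB97M-V/def2-TZVP//B3LYP-D3(BJ)/def2-SVP in the gas phase.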